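`N#CC[C:5]#[N+:3][S-:4].CC[C:2](C1CC1)=[O:8]>>CC[C@@:2]1(C2CC2)[S:4][N:3]=[C:5](CC#N)[O:8]1`

`[CH:5]#[N+:3][S-:4].CC[C:2](C1CC1)=[O:8]>>CC[C@:2]1(C2CC2)[S:4][N:3]=[CH:5][O:8]1`

Each of the two reactions drawn here, read from left to right, is a 1,3-dipolar cycloaddition of a nitrile sulfide to a carbonyl group.

In the cyanomethyl member and the hydrogen member alike, the carbonyl partner is the same ketone: its carbonyl carbon C2, double-bonded to O8, carries an ethyl group and a cyclopropyl group. The other partner in each reaction is a nitrile sulfide, a chain of C5, N3 and S4 with C5 triple-bonded to N3, a formal positive charge on N3 and a formal negative charge on S4. Two bonds form in both reactions: C5-O8 and S4-C2. The carbon end of the chain attaches to the carbonyl oxygen, and the sulfur end attaches to the carbonyl carbon. O8-C2 drops to a single bond, and the triple bond C5-N3 is drawn as a double bond in the product. Neither of these two links is severed. The one group that differs stands on C5, an atom that gains a bond: the cyanomethyl member has a methylene carrying a cyano group there, and the hydrogen member has a hydrogen. Each product is neutral, with no formal charges, and holds a five-membered ring of one oxygen, one sulfur, one nitrogen and two carbon atoms. The ethyl and cyclopropyl groups both remain on C2, which now also bears S4 and O8.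

Electronic energy and the gas phase hold for every barrier here; at 1.0 kcal/mol or less a gap counts as too close to call; the two barriers have one kind of zero: the separated molecules; one set of geometries, from B3LYP-D3(BJ)/def2-SVP, serves both levels. At M06-2X/def2-TZVP the barrier is 7.3 kcal/mol for the cyanomethyl member and 11.7 kcal/mol for the hydrogen member: the two lie 4.4 kcal/mol apart, and the cyanomethyl member has the lower barrier. The barriers at ωB97M-V/def2-TZVP are 4.7 kcal/mol for the cyanomethyl member and 9.9 kcal/mol for the hydrogen member: the two lie 5.2 kcal/mol apart, and the cyanomethyl member has the lower barrier. The change from M06-2X/def2-TZVP to ωB97M-V/def2-TZVP moves the cyanomethyl member's barrier by -2.6 kcal/mol and the hydrogen member's by -1.8 kcal/mol; the gap, the hydrogen member's barrier less the cyanomethyl member's, goes from +4.4 kcal/mol to +5.2 kcal/mol: a move of 0.8 kcal/mol. Across 31 counted pairs of 31 reactions in this class, the same change of level moves a barrier by 1.9 kcal/mol in the median and a pair's gap by 0.4 kcal/mol, sizes without sign; eight of ten gaps move by 0.6 kcal/mol or less; where the gap is called at M06-2X/def2-TZVP, in 25 pairs, the order holds at ωB97M-V/def2-TZVP in 25, turns in none and is too close to call in none; this pair is one of those counted. With a further pair of the class in view, the estimate of the gap at ωB97M-V/def2-TZVP is the gap at M06-2X/def2-TZVP, to within 0.6 kcal/mol in eight cases of ten; the barriers themselves move at least twice as far: 1.9 kcal/mol in the median against 0.4 kcal/mol; how true either level is lies outside these numbers. Worked on this pair: a move of 0.8 kcal/mol, beyond the 0.6 kcal/mol that eight of ten keep; the order of the two holds, with the cyanomethyl member the lower at M06-2X/def2-TZVP as at ωB97M-V/def2-TZVP.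

How often such an estimate holds was counted on some computed cases of the class; for further cases it may hold less often.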